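Groups at the reacting atoms, straight off the drawing: `O=[C:7]=[CH:3]Cl.CCO[CH:5]=[CH2:2]>>CCO[C@@H:5]1[C:7](=O)[C@@H:3](Cl)[CH2:2]1`. The step drawn here, read from left to right, is a [2+2] cycloaddition of a ketene with an alkene to a cyclobutanone. On the left, `O=[C:7]=[CH:3]Cl` is the ketene: C7 carries the oxygen and is double-bonded to C3, and C3 bears a chlorine and a hydrogen. Its partner `CCO[CH:5]=[CH2:2]` is the alkene, an ethyl vinyl ether: C5 bears the ethoxy group and one hydrogen, and C2 is a methylene end. On the right, `CCO[C@@H:5]1[C:7](=O)[C@@H:3](Cl)[CH2:2]1` is the cyclobutanone, its ring running C5, C7, C3, C2, with the ketone at C7. C3-C2 is a new bond, joining the ketene's chlorine-bearing carbon to the alkene's methylene end. C7-C5 is a new bond too, joining the ketene's carbonyl carbon to the ethoxy-bearing carbon. C3-C7 drops to a single bond, and C5-C2 drops to a single bond. C3 and C5 are drawn as stereocentres with defined configuration. Electronic energies in the gas phase are used throughout; by reaction energy is meant the difference between the separate, relaxed molecules of the two sides; the geometries come from B3LYP-D3(BJ)/def2-SVP and stay the same at both levels. This step's reaction energy reads -28.8 kcal/mol at B3LYP-D3(BJ)/def2-SVP and -22.2 kcal/mol at B3LYP-D3(BJ)/def2-TZVP: a shift of +6.6 kcal/mol. Within the class, over 85 counted steps, the median shift is +6.3 kcal/mol, with eight of ten between +5.6 kcal/mol and +7.1 kcal/mol; this step, one of those counted, lies inside that span. As to a further step of the class, its reaction energy at B3LYP-D3(BJ)/def2-SVP plus 6.3 kcal/mol stands for the one at B3LYP-D3(BJ)/def2-TZVP, usually to within 0.8 kcal/mol, that span's farthest reach from its median; it is the shift's spread that the margin measures: how near either level comes to the true value is another matter. For this step the rule yields -28.8 kcal/mol plus 6.3 kcal/mol, that is -22.5 kcal/mol, against -22.2 kcal/mol at B3LYP-D3(BJ)/def2-TZVP; 0.3 kcal/mol apart, inside the margin.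

How often such an estimate holds was counted on some computed cases of the class; for further cases it may hold less often.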